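`C[N+:1](=[CH2:7])[CH2-:4].CO[C:5](C)=[CH2:3]>>CO[C@@:5]1(C)[CH2:4][N:1](C)[CH2:7][CH2:3]1`

`C[N+:1](=[CH2:7])[CH2-:4].CC[C:5](C)=[CH2:3]>>CC[C@:5]1(C)[CH2:4][N:1](C)[CH2:7][CH2:3]1`

The pair shown is made of two reactions of a single class: from left to right as drawn, a 1,3-dipolar cycloaddition of an azomethine ylide to an alkene each time.

The single change between the two structures is one group: a methoxy group in the methoxy member, an ethyl group in the ethyl member. The left-hand side of each reaction holds two molecules: the azomethine ylide, with its positive formal charge on N1 and its negative one on C4, and an alkene with the double bond C3-C5. The right-hand side holds one uncharged molecule with a five-membered ring of C5, C4, N1, C7 and C3. That ring contains two bonds absent from the left-hand side, C7-C3 and C4-C5. C7-N1 drops to a single bond, and so does C3-C5. On the left-hand side the changed group stands on C5, an atom whose bonds change, as an alkene substituent. On the right-hand side it stands on the same atom, now a ring carbon bonded to both C4 and C3.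

The reaction energies compared come from the single level B3LYP-D3(BJ)/def2-SVP, for the gas phase; both reaction energies are defined alike: the difference between the separate, relaxed molecules of the two sides, with the left-hand side subtracted; the four numbers rest on the structures optimised at B3LYP-D3(BJ)/def2-SVP, on which the harmonic frequencies are computed at the same level; lower means more negative or less positive, and a lower member is named only where the two differ by more than 1.0 kcal/mol; each free energy is that of ideal gases at 1 atm and 298.15 K; both reactions join two molecules into one; the entropy lost with the free motion of two molecules enters only the free energy, with a plus sign.

The reaction energies in electronic energy are -62.7 kcal/mol (the methoxy member) and -67.2 kcal/mol (the ethyl member), so that the ethyl member lies 4.5 kcal/mol lower.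

Taken in free energy, the reaction energy is -43.4 kcal/mol in the methoxy member's case and -47.4 kcal/mol in the ethyl member's; the ethyl member's reaction energy is the lower of the two, by 4.0 kcal/mol.

The ethyl member's reaction energy less the methoxy member's equals the energy of an exchange on paper, in which the ethyl member's reaction runs forwards and the methoxy member's backwards.

The step from electronic energy to free energy changes the reaction energy of the methoxy member by +19.3 kcal/mol and that of the ethyl member by +19.8 kcal/mol: the difference goes from -4.5 kcal/mol to -4.0 kcal/mol, a change of 0.5 kcal/mol.

Within the class (381 counted pairs from 354 reactions), the median sizes are 18.6 kcal/mol for the shift of a reaction energy and 0.5 kcal/mol for the change of a difference; in eight pairs out of ten the change stays at 1.0 kcal/mol or less; a lower member can be named in electronic energy in 298 pairs: in free energy the same member is lower in 278, the other in none, and the call is too close in 20; this pair is part of that count.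

Looking ahead to the next pair of this class, the difference in free energy can be put equal to the one in electronic energy, a rule that is off by 1.0 kcal/mol or less eight times out of ten; in 278 of the 298 ranked pairs the lower member stays the same; the 0.5 kcal/mol of a difference compares with 18.6 kcal/mol for a reaction energy on its own: at least double; agreement between the two settings is counted; the accuracy of the harmonic treatment is a separate matter.

The rule, applied to this pair, misses by 0.5 kcal/mol, within the 1.0 kcal/mol allowed; the ethyl member stays the lower member, in electronic energy and in free energy.

How often such an estimate holds was counted on some computed cases of the class; for further cases it may hold less often.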